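For the step `c1cc(ncc1CN(C1=C([N+]([O-])=O)[C@@H:9](OC)[C@:6]([O:1][C:8](=[O:2])C)(N1C)C)CC)Cl>>CCN(Cc1ccc(Cl)nc1)c1c([c:9](OC)[c:6](C)n1C)[N+](=O)[O-].[OH:2][C:8](=[O:1])C`, what is the barrier, and how long are O2-H9 and C6-O1 in the transition state?

The forecaster saw only the structures, the bonds that change, the level, the medium and the question; it saw no number of the calculation. Read left to right, the step is a loss of acetic acid from an acetate. In the reactant, C6 carries the acetate oxygen O1, a methyl group and the ring nitrogen, and its neighbour C9 carries H9 and a methoxy group. O2 is the carbonyl oxygen of the acetate. C6-O1 and C9-H9 break and O2-H9 forms, while C8-O2 drops to a single bond and O1-C8 becomes a double bond. The five-membered ring is drawn aromatic in the product, and the other product is acetic acid.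

The forecaster pictured O2 taking H9 from C9 in a cyclic arrangement as the acetate left. It reasoned that lone pair donation from the ring nitrogen would push out the acetate and develop iminium character at C6. The forecaster expected C6-O1 to be far advanced at the saddle point, with an ion-pair-like acetate held next to an iminium ring. It expected proton transfer to lag behind that cleavage, and it reasoned that the acetate oxygen would be strongly basic. It expected the proton to stand roughly between C9 and O2, with a partly formed O2-H9 bond. For the barrier, the forecaster reasoned that the nitrogen assistance and the aromatisation would take energy off the value for a simple ester.

Both energies and geometries come from the neural network potential OrbMol v2. The potential stands in for ωB97M-V with def2-TZVPD. The electronic energies were corrected by a small network taught on like steps at the potential's target DFT level. Energies are gas-phase electronic energy, counted from the minimum at the start of the path. The step as drawn has an energy change of -8.0 kcal/mol from start to end of the path, the products lying together as one complex. For the transition state, the calculation yields a 29.4 kcal/mol barrier. The blind guess of 28.0 kcal/mol for the barrier proved 1.4 kcal/mol too low. A single starting conformer lies behind the barrier.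

Now the geometry, with the bond that gives up the hydrogen. The computed structures have C9-H9 at 1.09 Å at the start of the path and C9-H9 measuring 1.17 Å at the saddle. The bond orders are Wiberg values, taken from GFN2-xTB. The saddle point has a C9-H9 bond order of 0.68. Within the acetate group it shows a C8-O2 bond order of 1.44 beside an O1-C8 bond order of 1.51. The ring bond between the two carbons that lose their substituents comes out with a C9-C6 bond order of 1.08.

What of the bond that receives the hydrogen? The transition state has an O2-H9 bond order of 0.16. The optimised structures show O2-H9 of length 0.98 Å at the product end and O2-H9 measuring 1.65 Å in the transition structure. The forecast of 1.30 Å for O2-H9 lay 0.35 Å too short.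

That leaves the bond to the departing acetate, where the saddle point has a C6-O1 bond order of 0.04. The geometries give a C6-O1 distance of 1.46 Å at the path's start and C6-O1 measuring 2.57 Å at the saddle point. The guess of 2.40 Å for C6-O1 proved 0.17 Å too short. Zero-point energy is missing from the electronic energies, and a hydrogen moves in this step.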